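In which ring of atoms do the bonds change in the step `N[NH:2][CH2:3][NH:5][CH2:4]O>>N[NH:2][CH2:4]O.[NH:5]=[CH2:3]`, and what does each reacting atom bear at the end?

This step is classed by the bonds that change in it: a carbon-nitrogen bond forms, two carbon-nitrogen bonds break and a carbon-nitrogen single bond becomes a double bond; the other members are steps that start from one molecule, taken from a public data set and computed anew, that share this pattern. For the class it counts which bonds change and which of them share an atom, nothing else in the molecule; no member has more than 10 non-hydrogen atoms.

The bonds change in a ring of four reacting atoms at the saddle point: N2, C3, N5 and C4. The reactant `N[NH:2][CH2:3][NH:5][CH2:4]O` is a neutral open chain of six non-hydrogen atoms. One end is an amino group on N2, which also bears one hydrogen and is bonded to the methylene carbon C3. C3 is bonded in turn to N5, which bears one hydrogen, and N5 to the methylene carbon C4. The other end is a hydroxyl group on C4. In the step, C4-N2 forms, and C4-N5 and C3-N2 both break. C3-N5 rises to a double bond. One molecule gives two. One product, `N[NH:2][CH2:4]O`, holds the new C4-N2 bond: N2 now bears the amino group, one hydrogen and C4, and C4 bears the hydroxyl group and two hydrogens. The other product, `[CH2:3]=[NH:5]`, holds the double bond C3-N5, with two hydrogens on C3 and one on N5.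

Both barriers count from the minimum at the reactant end of the path, at B3LYP-D3(BJ)/def2-SVP, with geometries and harmonic frequencies of that level, as an ideal gas at 298.15 K and 1 atm; in this class one molecule passes through the saddle point. A Gibbs free energy of activation adds to the electronic barrier the changes in zero-point energy, thermal enthalpy and, times minus the temperature, entropy. For this step the calculation gives 89.7 kcal/mol in electronic energy and 86.0 kcal/mol in free energy: its correction is -3.7 kcal/mol. By itself the entropy term is -0.3 kcal/mol: on one molecule's way to the saddle point, translation and nearly all rotation stay as they were. The class is counted over 156 steps: their median correction is -1.9 kcal/mol, and four in five of them fall between -3.6 kcal/mol and -0.6 kcal/mol; the step told here lies under that range. For a further step of the class: its electronic barrier less 1.9 kcal/mol, margin 1.7 kcal/mol: enough in at least four of five counted steps. 89.7 kcal/mol less 1.9 kcal/mol leaves 87.8 kcal/mol; computed: 86.0 kcal/mol; the gap, 1.8 kcal/mol, lies outside the margin.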